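In `O=[C:9]1[CH2:3][C:7](c2ccccc2)=[C:1](Cl)[CH2:4][O:5]1>>O=[C:9]=[O:5].Cl[C:1]([C:7](c1ccccc1)=[CH2:3])=[CH2:4]`, the left-hand structure carries a phenyl group on C7 and a chlorine atom on C1, the two carbons of its ring double bond, and each of these carbons has a methylene neighbour in the ring, C3 beside C7 and C4 beside C1. The step drawn here, read from left to right, is a retro-hetero-Diels-Alder loss of carbon dioxide from a 3,6-dihydro-2-pyranone to a diene. The reactant is a six-membered ring of five carbons and one oxygen. C9 is the carbonyl carbon of a cyclic ester: it holds an exocyclic oxygen, the ring oxygen O5 and the methylene carbon C3, while O5 links C9 to the methylene carbon C4. On the right stand two molecules, carbon dioxide `O=[C:9]=[O:5]` and an open-chain diene `[CH2:4]=[C:1](Cl)[C:7](=[CH2:3])c1ccccc1`. The carbon dioxide consists of C9, O5 and the exocyclic oxygen. The diene is the four-carbon chain C3, C7, C1, C4, with methylene ends at C3 and C4. Two bonds break: C3-C9 and C4-O5. C3-C7 rises to a double bond, C1-C4 rises to a double bond, and O5-C9 rises to a double bond, while C7-C1 drops to a single bond. One set of geometries, optimised at B3LYP-D3(BJ)/def2-SVP, serves both levels; a reaction energy is the difference between the separate, relaxed molecules of the two sides; the comparison is of electronic energies in the gas phase. At B3LYP-D3(BJ)/def2-SVP this step's reaction energy is 3.2 kcal/mol; at B3LYP-D3(BJ)/def2-TZVP it is -3.5 kcal/mol: the reaction energy shifts by -6.7 kcal/mol; so the reaction energy changes sign with the level. For this class (492 counted steps), the shift has a median of -6.4 kcal/mol, eight of ten from -7.1 kcal/mol to -5.9 kcal/mol; this step is among those counted and lies inside that span. For a further step in this class, the estimate of the reaction energy at B3LYP-D3(BJ)/def2-TZVP is the value at B3LYP-D3(BJ)/def2-SVP less 6.4 kcal/mol, usually to within 0.7 kcal/mol, that span's farthest reach from its median; the margin tells how well the one level can stand in for the other in this class, not how accurate either is. This step by the rule: 3.2 kcal/mol less 6.4 kcal/mol comes to -3.2 kcal/mol, against -3.5 kcal/mol at B3LYP-D3(BJ)/def2-TZVP; 0.3 kcal/mol apart, inside the margin.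

How often such an estimate holds was counted on some computed cases of the class; for further cases it may hold less often.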